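`Brc1ccc(C2([S@H+:1][SiH2-:9])CC2)cc1`

The carbon next to S1 is a cyclopropane ring carbon that also carries a para-bromophenyl group, and the reacting atoms are S1, Si9 and H1: `Brc1ccc(C2([S@H+:1][SiH2-:9])CC2)cc1>>Brc1ccc(C2([S:1][SiH3:9])CC2)cc1`. The step drawn here, read from left to right, is a shift of a hydrogen from sulfur to silicon in the Lewis adduct of a silylene with a single thiol molecule, the second half of the insertion into the S-H bond, computed in the gas phase.

On the left stands a single molecule with two formal charges on neighbouring atoms: a plus charge on S1 and a minus charge on Si9. S1 bears H1 as its hydrogen and has three bonds in all. Si9 bears two hydrogens of its own and has three bonds and a lone pair. On the right stands a neutral sulfide, again a single molecule, with no formal charge on any atom. S1 now has two bonds and bears no hydrogen, while Si9 has four bonds and is a silyl group with three hydrogens, the former H1 among them. One bond is new on the product side, Si9-H1, and one is gone, S1-H1. In terms of electron pairs, the lone pair on Si9 becomes the new Si9-H1 bond, and the pair of the S1-H1 bond stays on S1 as a lone pair. Both formal charges vanish with this one hydrogen shift.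

The level is B3LYP-D3(BJ)/def2-SVP in the gas phase, for geometries and harmonic frequencies too; the class is one in which one molecule becomes another; for both reaction energies the reactant side's energy is taken off the product side's: a difference between the reactant and the product, each at its lowest located minimum. This step has an electronic reaction energy of -44.4 kcal/mol; with zero-point energy it stands at -43.6 kcal/mol: a correction of +0.8 kcal/mol. The correction is a change in zero-point energy, the energy that every vibration keeps even at absolute zero: as many molecules leave as entered, and what changes is how stiff the vibrations are. Taking every class together, over 17,607 computed steps in which one molecule becomes another, none larger than 26 non-hydrogen atoms, the middle one of the corrections is 0.0 kcal/mol; four in five stay between -0.9 kcal/mol and +1.9 kcal/mol; for any such step of a class not counted here the rule by the count of molecules lets the electronic reaction energy stand as the estimate; margin 1.9 kcal/mol. +0.8 kcal/mol is the median correction of 141 counted steps of this one class; four in five of them lie from +0.7 kcal/mol to +1.0 kcal/mol; this step lies inside that range. The reaction energy with zero-point energy of a further step of this class is estimated as its electronic reaction energy plus 0.8 kcal/mol, the margin being 0.2 kcal/mol, and at least four in five of the counted corrections lie that near the median; such a margin covers the correction alone and says nothing of how accurate either reaction energy is. Here the rule by the count of molecules leaves -44.4 kcal/mol as it stands, and the calculation gives -43.6 kcal/mol: a gap of 0.8 kcal/mol, inside that rule's margin of 1.9 kcal/mol. With the class's median, -44.4 kcal/mol plus 0.8 kcal/mol, the estimate for this step, -43.6 kcal/mol, meets the computed value to the tenth; of the two the class's rule lands nearer.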